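`C[C@@:3]1([CH:1]=O)[CH:2]=[CH:4][CH:9]=[C:6]1Br`

The saturated ring carbon C3 of `C[C@@:3]1([CH:1]=O)[CH:2]=[CH:4][CH:9]=[C:6]1Br` carries a methyl group and a formyl group, whose carbon is C1. Its ring neighbours are C2, which bears a hydrogen, and C6, which bears the bromine. The molecule has a five-membered carbon ring with two double bonds. The step as drawn is `C[C@@:3]1([CH:1]=O)[CH:2]=[CH:4][CH:9]=[C:6]1Br>>C[C:3]1=[C:6](Br)[CH:9]=[CH:4][C@H:2]1[CH:1]=O`. As drawn, from left to right, this step is a [1,5]-sigmatropic shift of an acyl group around a cyclopentadiene ring. The new bond C1-C2 forms and C1-C3 breaks. In the same step C3-C6 rises to a double bond, C4-C9 rises to a double bond, C2-C4 drops to a single bond and C9-C6 drops to a single bond. The product thus has the formyl group and a hydrogen on C2, while C3 keeps the methyl group and stands next to the bromine-bearing C6.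

The forecaster reasoned that the formyl carbon should accept electron density from the ring as it bridges C2 and C3, and that this should lower the cost of the shift. It reasoned that the methyl group on C3 should help further by stabilising the developing double bond at that carbon. The forecaster reasoned that a more substituted double bond and the loss of the quaternary carbon should make the product somewhat more stable.

As a convention for the numbers, unless something else is named, barriers are counted from the reactant at its lowest located minimum and given in electronic energy, in the gas phase, at ωB97M-V/def2-TZVP//B3LYP-D3(BJ)/def2-SVP. The calculation places the saddle point at a barrier of 14.8 kcal/mol in electronic energy above the reactant at its lowest located minimum at ωB97M-V/def2-TZVP//B3LYP-D3(BJ)/def2-SVP in the gas phase. The blind forecast of 22.0 kcal/mol for the barrier in electronic energy above the reactant at its lowest located minimum at ωB97M-V/def2-TZVP//B3LYP-D3(BJ)/def2-SVP in the gas phase was 7.2 kcal/mol too high.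

Next in line stands a barrier of 13.9 kcal/mol in electronic energy with zero-point energy above the reactant at its lowest located minimum at ωB97M-V/def2-TZVP//B3LYP-D3(BJ)/def2-SVP in the gas phase. The enthalpy of activation is the enthalpy of the transition state minus the enthalpy of the reactant, the heat that must go in to reach the top of the path. For this quantity the step has a barrier of 13.6 kcal/mol in enthalpy above the reactant at its lowest located minimum at ωB97M-V/def2-TZVP//B3LYP-D3(BJ)/def2-SVP in the gas phase. Going from electronic energy to enthalpy at B3LYP-D3(BJ)/def2-SVP in the gas phase lowers the barrier, counted from the reactant at its lowest located minimum, by 1.2 kcal/mol. Free energy enters with a barrier of 14.5 kcal/mol in free energy (harmonic, 1 atm) above the reactant at its lowest located minimum at ωB97M-V/def2-TZVP//B3LYP-D3(BJ)/def2-SVP in the gas phase. The treatment of the low modes gives a barrier of 14.2 kcal/mol in free energy (low modes after Grimme, 1 atm) above the reactant at its lowest located minimum at ωB97M-V/def2-TZVP//B3LYP-D3(BJ)/def2-SVP in the gas phase. Going from electronic energy to free energy (low modes after Grimme, 1 atm) at B3LYP-D3(BJ)/def2-SVP in the gas phase moves the barrier, counted from the reactant at its lowest located minimum, by 0.6 kcal/mol: the two values count as about the same. Changing the standard state yields a barrier of 14.5 kcal/mol in free energy (harmonic, 1 M) above the reactant at its lowest located minimum at ωB97M-V/def2-TZVP//B3LYP-D3(BJ)/def2-SVP in the gas phase and a barrier of 14.2 kcal/mol in free energy (low modes after Grimme, 1 M) above the reactant at its lowest located minimum at ωB97M-V/def2-TZVP//B3LYP-D3(BJ)/def2-SVP in the gas phase.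

The count can also start elsewhere, and from the end of the path itself the saddle point stands at a barrier of 14.8 kcal/mol in electronic energy above the minimum at the reactant end of the path at ωB97M-V/def2-TZVP//B3LYP-D3(BJ)/def2-SVP in the gas phase.

The step has a reaction energy that comes to -1.4 kcal/mol in electronic energy between the minima at the two ends of the path at B3LYP-D3(BJ)/def2-SVP in the gas phase. It also has a reaction energy that comes to -1.5 kcal/mol in electronic energy between the minima at the two ends of the path at ωB97M-V/def2-TZVP//B3LYP-D3(BJ)/def2-SVP in the gas phase. Another count gives a reaction energy that comes to -1.5 kcal/mol in electronic energy between the reactant and the product, each at its lowest located minimum at ωB97M-V/def2-TZVP//B3LYP-D3(BJ)/def2-SVP in the gas phase. The blind forecast of -4.0 kcal/mol for the reaction energy in electronic energy between the reactant and the product, each at its lowest located minimum at ωB97M-V/def2-TZVP//B3LYP-D3(BJ)/def2-SVP in the gas phase was 2.5 kcal/mol too low.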